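`CC1C[CH2:1][C:3]1=O.C[CH:9]=[CH2:6]`

What happens to the bonds when this four-membered ketone meets the alkene, and how high is the way across?

Let us begin with the ring of atoms in which the bonds change: at the transition state it holds four atoms, C1, C3, C6 and C9, and the reaction as drawn shows where each of them sits: `CC1C[CH2:1][C:3]1=O.C[CH:9]=[CH2:6]>>CC1C[CH2:1][CH:9](C)[CH2:6][C:3]1=O`.

Take the two partners one at a time. In `CC1C[CH2:1][C:3]1=O` C3 is the carbonyl carbon and C1 is the ring methylene joined to it; the carbon on the other side of C3 carries a methyl group. In `C[CH:9]=[CH2:6]` C9 carries a methyl group and C6 is the bare methylene end of the double bond.

Now compare the two sides of the reaction. C1-C3 breaks. C6-C3 forms, so the methylene end of the alkene lands on the carbonyl carbon. C9-C1 forms, so the methyl-bearing alkene carbon lands on the ring methylene. C9-C6 drops to a single bond. The ketone's ring has four atoms as drawn, and the ring of `C[CH:9]1[CH2:1]CC(C)[C:3](=O)[CH2:6]1` has six. The two alkene carbons now stand between C1 and C3.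

Three things are open. Where along the path does the transition state lie? Do the bonds change together or one after the other? How high is the barrier? For the energies that come, barriers are counted from the complex of the two partners; unless something else is named they are given in electronic energy, in the gas phase, at B3LYP-D3(BJ)/def2-SVP. For the bonds, bond orders are Wiberg bond orders in the IAO basis.

On the climb, look at the three distances across the ring of reacting atoms, and at the energy beside them. At 26% of the stretch of the path in which the bonds change the electronic energy at B3LYP-D3(BJ)/def2-SVP in the gas phase is 43.9 kcal/mol above the complex of the two partners, with C9-C1 at 2.51 Å (bond order 0.02), C6-C3 at 1.94 Å (0.34), C1-C3 at 1.68 Å (0.85).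

Next comes the top of the climb. Where does the saddle point stand? The transition state comes at 46% of the stretch of the path in which the bonds change, and judged by how far the bond changes have come, the transition state is central. How high is it? The calculation finds a barrier in electronic energy above the complex of the two partners at B3LYP-D3(BJ)/def2-SVP in the gas phase that comes to 56.2 kcal/mol, with a barrier in electronic energy above the complex of the two partners at ωB97M-V/def2-TZVP//B3LYP-D3(BJ)/def2-SVP in the gas phase that comes to 58.5 kcal/mol beside it.

Now the question of sequence. Which of the two new bonds moves ahead? Along the path C6-C3 changes before C9-C1. Each bond can be placed on the path by the point where its change is halfway done. C6-C3 is half changed at 36% of the stretch of the path in which the bonds change, and C9-C1 is half changed at 60% of that stretch. For the bond that breaks, C1-C3 is half changed at 51% of that stretch. And the shape of the energy profile? In the calculation, the path runs in one stage.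

Past the saddle point, look again at the same three distances, and at the bond orders of the two new bonds beside that of the bond that is going. At 74% of the stretch of the path in which the bonds change the electronic energy at B3LYP-D3(BJ)/def2-SVP in the gas phase is 29.9 kcal/mol above the complex of the two partners, with C9-C1 at 2.25 Å (bond order 0.71), C6-C3 at 1.54 Å (0.92), C1-C3 at 2.19 Å (0.15). The point at 74% of that stretch is not the path's end: its energy stands 71.0 kcal/mol above the minimum at the product end of the path. The step has a reaction energy of -41.1 kcal/mol in electronic energy between the minima at the two ends of the path at B3LYP-D3(BJ)/def2-SVP in the gas phase.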